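`C[C@H]1[C@H](S(C)(=O)=O)[C@@H:3]2[CH:7]=[CH:5][C@H:4]1[N:9]=[N:1]2`

Notes to self on nitrogen loss from the bicyclic cage. Start with the drawing. C3 and C4 are the two bridgeheads, and each carries one hydrogen. N1 sits on C3, N9 sits on C4, and a double bond joins N9 and N1, so the two nitrogens make up one bridge. C7 and C5 make up the second bridge, also joined by a double bond, with C7 on C3 and C5 on C4. The third bridge is two saturated carbons: the one next to C3 bears the methylsulfonyl group, and the one next to C4 bears the methyl group. Neither group stands on a labelled atom.

The step as drawn: `C[C@H]1[C@H](S(C)(=O)=O)[C@@H:3]2[CH:7]=[CH:5][C@H:4]1[N:9]=[N:1]2>>C[C@H]1[C@H](S(C)(=O)=O)[CH:3]=[CH:7][CH:5]=[CH:4]1.[N:9]#[N:1]`. As drawn, from left to right, this step is a retro-Diels-Alder loss of dinitrogen from the bicyclic adduct of an azine and an alkene.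

Two bonds break, C4-N9 and N1-C3, and N9 and N1 leave as dinitrogen with a triple bond between them. In the ring left behind, C3-C7 and C4-C5 rise to double bonds and C7-C5 drops to a single bond.

The forecaster reasoned that the two carbon-nitrogen bonds were chemically very similar. It expected only a small asymmetry from the methylsulfonyl group near C3. That asymmetry should be too small to call a distinct stage. The forecaster concluded that the two bonds would stretch almost synchronously in one concerted stage. The forecaster judged that the transition state should be fairly advanced without being truly late, and it concluded that the transition state would be central. The forecaster reasoned that the loss of nitrogen from such a cage should be facile, and it judged the barrier on that footing.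

Now the path. Here the level is B3LYP-D3(BJ)/def2-SVP in the gas phase, energies are told in electronic energy and a barrier is measured from the minimum at the reactant end of the path, save where something else is named. The bond orders are of Wiberg's kind, in the IAO basis. The bonds to watch are C4-N9 and N1-C3. At 4% of the stretch of the path in which the bonds change, the electronic energy at B3LYP-D3(BJ)/def2-SVP in the gas phase is 2.0 kcal/mol above the minimum at the reactant end of the path, with C4-N9 at 1.58 Å (bond order 0.86), N1-C3 at 1.65 Å (0.81).

Where does the transition state lie? The transition state lies at 24% of the stretch of the path in which the bonds change. The blind forecast that the transition state would be central does not hold: judged by how far the bond changes have come at the transition state, 34% on average (under 40% early, over 60% late), the transition state is early; the per cent of the stretch says where it lies on the way, which is another measure.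

How high is the saddle? The climb comes out as a 9.6 kcal/mol barrier at ωB97M-V/def2-TZVP//B3LYP-D3(BJ)/def2-SVP in the gas phase, in electronic energy, above the minimum at the reactant end of the path, beside a 5.8 kcal/mol barrier at B3LYP-D3(BJ)/def2-SVP in the gas phase, in electronic energy, above the minimum at the reactant end of the path. The blind forecast of 24.0 kcal/mol for the barrier in electronic energy above the minimum at the reactant end of the path at B3LYP-D3(BJ)/def2-SVP in the gas phase lies 18.2 kcal/mol over the calculated value.

Do C4-N9 and N1-C3 change together or one after the other? The blind forecast that the two bonds would change together along the path is left without a verdict here. C4-N9 has made half of its change by 36% of the stretch of the path in which the bonds change, and N1-C3 has made half of its change by 32% of that stretch.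

The shape of the path comes next. The blind forecast that the path would run in one stage holds: the path has a single stage.

Back to C4-N9 and N1-C3, past the saddle. At 73% of the stretch of the path in which the bonds change, the electronic energy at B3LYP-D3(BJ)/def2-SVP in the gas phase is 16.1 kcal/mol below the minimum at the reactant end of the path, with C4-N9 at 2.28 Å (bond order 0.12), N1-C3 at 2.32 Å (0.11). The path goes on beyond the point at 73% of that stretch: the energy there is still 20.7 kcal/mol above the minimum at the product end of the path. Overall the step has a -36.8 kcal/mol reaction energy at B3LYP-D3(BJ)/def2-SVP in the gas phase, in electronic energy, between the minima at the two ends of the path.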